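Which bonds have to be made and broken in `CC(C)(C)O/[C:6](=[CH:5]/[C:8](C)=[O:4])[CH3:7]>>CC(C)(C)O[C:6](/[CH:5]=[C:8](/C)[OH:4])=[CH2:7]`?

The step drawn here, read from left to right, is a [1,5] sigmatropic shift of hydrogen from a methyl group, cis to the carbonyl group, to the oxygen of an enone or enal, giving a dienol.

The new bond on the product side is H7-O4, between the hydrogen and the carbonyl oxygen. The bond that is gone is H7-C7, between that hydrogen and the methyl carbon. H7 passes from C7 to O4, the two ends of the five-atom chain C7, C6, C5, C8, O4.

What is the molecule on the left? The reactant `C[C:8](=[O:4])/[CH:5]=[C:6](\[CH3:7])OC(C)(C)C` is an enone. O4 is its carbonyl oxygen, double-bonded to C8, and C8 also bears an unlabelled methyl group. C5 is a carbon with one hydrogen, joined to C8 by a single bond and to C6 by a double bond. C6 bears a tert-butoxy group through its oxygen, and also C7, the methyl carbon that has H7 among its three hydrogens.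

What is the molecule on the right? The product `[CH2:7]=[C:6](/[CH:5]=[C:8](/C)[OH:4])OC(C)(C)C` is the dienol. O4 is now a hydroxyl oxygen with the former H7 on it, and C7 is a methylene end.

What becomes of the chain between them? C7-C6 rises to a double bond and C6-C5 drops to a single bond. C5-C8 rises to a double bond and C8-O4 drops to a single bond.

One set of geometries, optimised at B3LYP-D3(BJ)/def2-SVP, serves both levels; each reaction energy is taken between the reactant and the product, each at its lowest located minimum; all energies are electronic energies in the gas phase. From M06-2X/def2-TZVP to ωB97M-V/def2-TZVP this step's reaction energy goes from 6.8 kcal/mol to 9.0 kcal/mol; the shift is +2.2 kcal/mol. Over 225 counted steps of this class, the median shift is +1.8 kcal/mol and eight of ten fall between +1.5 kcal/mol and +2.3 kcal/mol; this step, one of those counted, lies inside that span. As to a further step of the class, add 1.8 kcal/mol to the value at M06-2X/def2-TZVP, and the result estimates that step's reaction energy at ωB97M-V/def2-TZVP, with a margin of 0.5 kcal/mol (how far that span reaches from its median); the margin tells how well the one level can stand in for the other in this class, not how accurate either is. Applied to this step, the rule turns 6.8 kcal/mol into 8.6 kcal/mol (plus 1.8 kcal/mol); at ωB97M-V/def2-TZVP the calculation gives 9.0 kcal/mol; the difference, 0.4 kcal/mol, is inside the margin; taken over unchanged, the value at M06-2X/def2-TZVP would lie 2.2 kcal/mol from the one at ωB97M-V/def2-TZVP.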